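Keep for later: one saddle point, several correct barriers. Reading the drawing first: in `C1CC1[C:1]#[N+:3][O-:5]` a cyclopropyl ring sits on C1, and C1 is bonded to N3, which carries the positive formal charge, with O5 on N3 carrying the negative one. In `CC(=O)[C:4]#[CH:2]` an acetyl group sits on C4, while C2, the other alkyne carbon, carries only a hydrogen. The whole step as drawn: `C1CC1[C:1]#[N+:3][O-:5].CC(=O)[C:4]#[CH:2]>>CC(=O)[c:4]1[o:5][n:3][c:1](C2CC2)[cH:2]1`. Two bonds form, C1-C2 and O5-C4. C1-N3 and C2-C4 are drawn triple on the left and stand as ring bonds on the right. In the product the acetyl group sits on C4, next to O5, and the cyclopropyl ring sits on C1, next to N3. At the transition state the reacting atoms form a ring of five atoms. As drawn, from left to right, this step is a 1,3-dipolar cycloaddition of a nitrile oxide to an alkyne.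

Open points for this step: how high is the saddle point above the two separate molecules? Does that number move when the kind of energy changes? At which term does it move, and in which direction?

Convention first: the setting, unless another is named: electronic energy, ωB97M-V/def2-TZVP//B3LYP-D3(BJ)/def2-SVP, the gas phase, with a barrier measured from the separated molecules. In the calculation this step has a barrier of 10.7 kcal/mol in electronic energy above the separated molecules at ωB97M-V/def2-TZVP//B3LYP-D3(BJ)/def2-SVP in the gas phase.

Now walk through the kinds of energy, one term at a time. Adding the zero-point term gives a barrier of 11.4 kcal/mol in electronic energy with zero-point energy above the separated molecules at ωB97M-V/def2-TZVP//B3LYP-D3(BJ)/def2-SVP in the gas phase. At B3LYP-D3(BJ)/def2-SVP in the gas phase, electronic energy with zero-point energy in place of electronic energy moves the barrier, counted from the separated molecules, by 0.7 kcal/mol: the two values count as about the same.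

Enthalpy is next, and here the step has a barrier of 11.0 kcal/mol in enthalpy above the separated molecules at ωB97M-V/def2-TZVP//B3LYP-D3(BJ)/def2-SVP in the gas phase. At B3LYP-D3(BJ)/def2-SVP in the gas phase, enthalpy in place of electronic energy moves the barrier, counted from the separated molecules, by 0.3 kcal/mol: the two values count as about the same.

Then free energy, where the saddle point stands at a barrier of 23.4 kcal/mol in free energy (harmonic, 1 atm) above the separated molecules at ωB97M-V/def2-TZVP//B3LYP-D3(BJ)/def2-SVP in the gas phase. At B3LYP-D3(BJ)/def2-SVP in the gas phase, free energy (harmonic, 1 atm) in place of electronic energy raises the barrier, counted from the separated molecules, by 12.7 kcal/mol.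

Next question: what happens when the low modes are handled after Grimme? That treatment gives a barrier of 24.3 kcal/mol in free energy (low modes after Grimme, 1 atm) above the separated molecules at ωB97M-V/def2-TZVP//B3LYP-D3(BJ)/def2-SVP in the gas phase.

Last term, the reference state. The standard state of a free energy for dissolved molecules is the reference concentration at which every species is taken to stand, a fixed amount per volume in place of a fixed pressure. With that reference the harmonic treatment comes to a barrier of 21.5 kcal/mol in free energy (harmonic, 1 M) above the separated molecules at ωB97M-V/def2-TZVP//B3LYP-D3(BJ)/def2-SVP in the gas phase. The Grimme treatment of the low modes, on that reference, comes to a barrier of 22.4 kcal/mol in free energy (low modes after Grimme, 1 M) above the separated molecules at ωB97M-V/def2-TZVP//B3LYP-D3(BJ)/def2-SVP in the gas phase.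

Where does the step lead, once the ring is closed? The path ends on a -80.9 kcal/mol reaction energy in electronic energy between the minima at the two ends of the path at ωB97M-V/def2-TZVP//B3LYP-D3(BJ)/def2-SVP in the gas phase. The step also carries a -75.7 kcal/mol reaction energy in electronic energy between the minima at the two ends of the path at B3LYP-D3(BJ)/def2-SVP in the gas phase.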